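Let us start at the reactant end, with both partners still whole. On the left of the board we have `[H]/[N:3]=[NH+:7]/[C-:5](C)C`, a chain of three heavy atoms. N3 carries a hydrogen and is drawn with a double bond to N7. N7 has a hydrogen and the formal positive charge. C5 bears two methyl groups and the formal negative charge. On the right stands `C[C:6](C)=[CH2:9]`, where C6 holds two methyl groups and C9 is the methylene end of the double bond.

Now we look at the product, `C[C:6]1(C)[NH:3][NH:7][C:5](C)(C)[CH2:9]1`. It is a five-membered ring with two neighbouring nitrogen atoms, each with a hydrogen. Reading round it, we see what has to happen. C5-C9 forms and C6-N3 forms, so the two ends of the three-atom chain each meet one carbon of the alkene. C6-C9 drops to a single bond, and so does N3-N7. Both carbons that carry two methyl groups end up next to a nitrogen, with the methylene carbon C9 between them.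

That leaves us with questions. Where along the path does the transition state lie? How high is it? And how do the two new bonds stand relative to each other at that point?

We need our conventions on the board: bond orders are Wiberg bond orders in the IAO basis, and barriers are counted from the complex of the two partners; unless something else is named they are given in electronic energy, in the gas phase, at B3LYP-D3(BJ)/def2-SVP.

Let us walk along the path and keep our eyes on the two gaps between the partners, the one at the carbon end of the chain and the one at the nitrogen end. In the calculation, 23% into the stretch of the path in which the bonds change, the electronic energy at B3LYP-D3(BJ)/def2-SVP in the gas phase stands at 11.0 kcal/mol above the complex of the two partners; C5-C9 is 2.54 Å long (bond order 0.13), C6-N3 is 2.49 Å long (0.13).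

The next thing to ask is where the top is. On that, the transition state comes at 42% of the stretch of the path in which the bonds change. For the top itself the path has a barrier of 13.7 kcal/mol in electronic energy above the complex of the two partners at B3LYP-D3(BJ)/def2-SVP in the gas phase. A single-point energy on the same geometry yields a barrier of 16.3 kcal/mol in electronic energy above the complex of the two partners at ωB97M-V/def2-TZVP//B3LYP-D3(BJ)/def2-SVP in the gas phase. And as to its character, judged by how far the bond changes have come, the transition state is early.

What about the two new bonds there? The computed bond orders say that at the transition state, C5-C9 and C6-N3 are about equally far along. For the whole course, along the path the bonds change in one stage.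

We can also mark where each new bond reaches its midpoint: C5-C9 is half changed at 54% of the stretch of the path in which the bonds change, and C6-N3 is half changed at 56% of that stretch.

Finally we go past the top, toward the ring, and look once again at the same two contacts and at the energy. There, 73% into the stretch of the path in which the bonds change, the electronic energy at B3LYP-D3(BJ)/def2-SVP in the gas phase stands at 0.1 kcal/mol above the complex of the two partners; C5-C9 is 1.94 Å long (bond order 0.74), C6-N3 is 1.93 Å long (0.69).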